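The question is how high the barrier of the step `COC[C-:2]([N+:3](C)=[CH2:4])[CH:10]=[C:7](C)[CH3:8]>>COC/[C:2]([N:3](C)[CH3:4])=[CH:10]/[C:7](C)=[CH2:8]` stands, and on what that number depends.

The bond H8-C4 has to be made and the bond H8-C8 has to be broken. As drawn, from left to right, this step is a [1,6] shift of hydrogen from a methyl group, cis to the dipole on the far carbon of the vinyl group, to the methylene end of a vinyl azomethine ylide, giving an N-methyl-1-aminodiene. The hydrogen leaves the methyl carbon C8 and arrives on the methylene carbon C4, and the drawn bonds between these two atoms reorganise: C8-C7 rises to a double bond, C10-C2 rises to a double bond, C7-C10 drops to a single bond and N3-C4 drops to a single bond. The formal charges on C2 and N3 are gone in the drawn product, where C4 has become a methyl group on a neutral N3 and C8 a methylene end.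

One saddle point connects these two structures, and three questions stand open. From which minimum is the climb counted? How far does the number move when the level of theory changes on the same geometries? How far does it move when a continuum solvent enters?

What follows is electronic energy at ωB97M-V/def2-TZVP on geometries from B3LYP-D3(BJ)/def2-SVP in the gas phase, with each barrier counted from the reactant at its lowest located minimum, wherever nothing else is named. In the calculation, the step has a barrier of 9.4 kcal/mol at ωB97M-V/def2-TZVP//B3LYP-D3(BJ)/def2-SVP in the gas phase, in electronic energy, above the reactant at its lowest located minimum.

The path also has a minimum at its reactant end, a starting point of its own. Counted from there, the saddle point carries a barrier of 7.2 kcal/mol at ωB97M-V/def2-TZVP//B3LYP-D3(BJ)/def2-SVP in the gas phase, in electronic energy, above the minimum at the reactant end of the path.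

Now the level of theory. One set of structures, the saddle point and the minima on both sides as optimised at B3LYP-D3(BJ)/def2-SVP, gives a barrier in electronic energy above the reactant at its lowest located minimum in the gas phase of 6.5 kcal/mol at B3LYP-D3(BJ)/def2-SVP, 8.3 kcal/mol at B3LYP/6-31G(d), 4.7 kcal/mol at PBE0-D3(BJ)/def2-SVP and 9.4 kcal/mol at ωB97M-V/def2-TZVP. Two of these entries can also be read as shifts against the level that supplied the geometries. For the first, going from B3LYP-D3(BJ)/def2-SVP to B3LYP/6-31G(d)//B3LYP-D3(BJ)/def2-SVP, in electronic energy in the gas phase, raises the barrier, counted from the reactant at its lowest located minimum, by 1.8 kcal/mol. For the second, going from B3LYP-D3(BJ)/def2-SVP to PBE0-D3(BJ)/def2-SVP//B3LYP-D3(BJ)/def2-SVP, in electronic energy in the gas phase, lowers the barrier, counted from the reactant at its lowest located minimum, by 1.8 kcal/mol.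

Last comes the medium, with two solvents, each in two continuum models. For the first solvent, going from the gas phase to a conductor-like polarizable continuum model of acetonitrile at B3LYP-D3(BJ)/def2-SVP, in electronic energy, raises the barrier, counted from the reactant at its lowest located minimum, by 1.3 kcal/mol. The other model of that solvent adds a second entry: going from the gas phase to the SMD (solvation model based on density) continuum model of acetonitrile at B3LYP-D3(BJ)/def2-SVP, in electronic energy, raises the barrier, counted from the reactant at its lowest located minimum, by 1.1 kcal/mol. For the second solvent, going from the gas phase to a conductor-like polarizable continuum model of toluene at B3LYP-D3(BJ)/def2-SVP, in electronic energy, moves the barrier, counted from the reactant at its lowest located minimum, by 0.7 kcal/mol: the two values count as about the same. Its other model completes the set: going from the gas phase to the SMD (solvation model based on density) continuum model of toluene at B3LYP-D3(BJ)/def2-SVP, in electronic energy, moves the barrier, counted from the reactant at its lowest located minimum, by 0.4 kcal/mol: the two values count as about the same.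

Where does the step lead? The path ends at `C=C(C)/C=C(/COC)N(C)C`. The step shows a reaction energy of -20.8 kcal/mol at B3LYP-D3(BJ)/def2-SVP in the gas phase, in electronic energy, between the minima at the two ends of the path. It also has a reaction energy of -24.7 kcal/mol at ωB97M-V/def2-TZVP//B3LYP-D3(BJ)/def2-SVP in the gas phase, in electronic energy, between the minima at the two ends of the path.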